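`COc1ccc([N+:5]([BH3-:7])=[C:9](C)C)cc1`

Two methyl groups sit on C9, and N5 carries a benzene ring with a methoxy group in the para position, in the step `COc1ccc([N+:5]([BH3-:7])=[C:9](C)C)cc1>>COc1ccc([N:5]([BH2:7])[CH:9](C)C)cc1`. The step drawn here, read from left to right, is a hydride shift from boron to carbon in the Lewis adduct of a borane and an imine. The step starts from the Lewis adduct of the borane and the imine, and the B-N bond stays; the saddle point and the path are computed here for that adduct alone, in the gas phase. The reactant, `[BH3-:7][N+:5](=[C:9](C)C)c1ccc(OC)cc1`, is a single molecule with two formal charges as drawn, plus on N5 and minus on B7. B7 there bears three hydrogens, H7 among them, and its fourth neighbour is N5. N5 is joined to C9 by a double bond, and the three neighbours of C9 are N5 and the carbons of its two methyl groups, with no hydrogen of its own. The product, `[BH2:7][N:5](c1ccc(OC)cc1)[CH:9](C)C`, is uncharged as drawn. Its C9 has four neighbours, the former H7 being the new one. Its B7 has three neighbours, N5 and two hydrogens. One bond is new on the product side, H7-C9, and one is gone, B7-H7: H7 passes from B7 to C9. C9-N5 drops to a single bond. Both levels are run on one set of geometries, from B3LYP-D3(BJ)/def2-SVP; electronic energies in the gas phase are used throughout; a reaction energy is the difference between the reactant and the product, each at its lowest located minimum. This step's reaction energy is -23.9 kcal/mol at B3LYP-D3(BJ)/def2-SVP and -22.5 kcal/mol at B3LYP-D3(BJ)/def2-TZVP: a shift of +1.4 kcal/mol. In this class, with 90 steps counted, shifts run from +0.9 kcal/mol to +1.6 kcal/mol in eight cases of ten, with a median of +1.3 kcal/mol; this step is among those counted and lies inside that span. As to a further step of the class, add 1.3 kcal/mol to the value at B3LYP-D3(BJ)/def2-SVP, and the result estimates its reaction energy at B3LYP-D3(BJ)/def2-TZVP, usually to within 0.4 kcal/mol, that span's farthest reach from its median; what the margin covers is the shift's spread among the counted steps, not the error of either level. For this step the rule yields -23.9 kcal/mol plus 1.3 kcal/mol, that is -22.6 kcal/mol, where B3LYP-D3(BJ)/def2-TZVP gives -22.5 kcal/mol, a gap of 0.1 kcal/mol, inside the margin.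

How often such an estimate holds was counted on some computed cases of the class; for further cases it may hold less often.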